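Student: When this ring gives up carbon dioxide, which bonds go, and in what order?

Tutor: Your question has two parts, which bonds and in what order, and the drawing settles the first of them. Let us begin at the reactant end of the path, with the molecule on the left of this reaction: `COCc1ccc([CH2:5][c:4]2[n:7][o:9][c:2](=O)[o:3]2)cc1>>COCc1ccc([CH2:5][N:7]=[C:4]=[O:3])cc1.O=[C:2]=[O:9]`.

As drawn, from left to right, this step is a loss of carbon dioxide from a dioxazolone to an isocyanate (the Lossen type).

Read the left side atom by atom. The five-membered ring runs C4, N7, O9, C2, O3 and back to C4. C2 carries a carbonyl oxygen outside the ring, and the ring oxygens O9 and O3 are both bonded to it. C4 carries the methylene carbon C5, and C5 is joined to a benzene ring whose para position holds a methoxymethyl group. On the right, C5 stands on N7, N7 is doubly bonded to C4, and C4 is doubly bonded to O3. C2 ends up with O9 and its carbonyl oxygen in carbon dioxide. Three bonds break: C5-C4, N7-O9 and C2-O3. One forms: C5-N7. So the methylene carbon changes partner, from C4 to N7.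

Two conventions come next. Bond orders are Wiberg bond orders in the IAO basis. Barriers are counted from the minimum at the reactant end of the path; unless something else is named they are given in electronic energy, in the gas phase, at B3LYP-D3(BJ)/def2-SVP.

Look in the calculation at the ring bonds C2-O3 and N7-O9, and at C5: at 1% of the stretch of the path in which the bonds change the electronic energy at B3LYP-D3(BJ)/def2-SVP in the gas phase is 6.5 kcal/mol above the minimum at the reactant end of the path, with C5-N7 at 2.42 Å (bond order 0.01), C5-C4 at 1.52 Å (0.99), N7-O9 at 1.46 Å (0.94), C2-O3 at 1.53 Å (0.82).

Where does the transition state lie? The transition state lies at 36% of the stretch of the path in which the bonds change, and judged by how far the bond changes have come, the transition state is central.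

How high does it stand? The calculation gives a 37.3 kcal/mol barrier in electronic energy above the minimum at the reactant end of the path at B3LYP-D3(BJ)/def2-SVP in the gas phase. Beside it stands a 41.9 kcal/mol barrier in electronic energy above the minimum at the reactant end of the path at ωB97M-V/def2-TZVP//B3LYP-D3(BJ)/def2-SVP in the gas phase.

The path has a single stage.

Do the four bonds change together or one after the other? Along the path C5-N7 lags behind C2-O3, and along the path C5-C4 lags behind N7-O9. In the ring, C2-O3 reaches half of its change at 18% of the stretch of the path in which the bonds change, and N7-O9 reaches half of its change at 30% of that stretch. At the methylene carbon, C5-C4 reaches half of its change at 56% of that stretch, and C5-N7 reaches half of its change at 67% of that stretch.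

And at the transition state itself, how do the bonds stand? At the transition state, C2-O3 is further along than C5-N7, and N7-O9 is further along than C5-C4 at the transition state.

Now look at C5 again, with its bonds C5-N7 and C5-C4: at 98% of the stretch of the path in which the bonds change the electronic energy at B3LYP-D3(BJ)/def2-SVP in the gas phase is 15.3 kcal/mol below the minimum at the reactant end of the path, with C5-N7 at 1.55 Å (bond order 0.84), C5-C4 at 2.07 Å (0.08), N7-O9 at 2.86 Å (0.00), C2-O3 at 2.55 Å (0.01).

The point at 98% of that stretch is not the path's end: its energy stands 28.2 kcal/mol above the minimum at the product end of the path. The step has a reaction energy in electronic energy between the minima at the two ends of the path at B3LYP-D3(BJ)/def2-SVP in the gas phase that comes to -43.5 kcal/mol.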